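The bonds to be made and broken can be read off the reaction as drawn: `CS[CH:3]=[C:4]=O.C1C[CH:9]=[CH:2]O1>>CS[C@@H:3]1[C:4](=O)[C@H:2]2OCC[C@@H:9]12`. The step drawn here, read from left to right, is a [2+2] cycloaddition of a ketene with an alkene to a cyclobutanone. Two bonds form, C3-C9 and C4-C2, and none breaks. C3-C4 drops to a single bond, and C2-C9 drops to a single bond. The ketene is a short open chain: a methyl group on sulfur, the sulfur on C3, then C3 doubly bonded to C4, and C4 doubly bonded to oxygen. C3 carries one hydrogen beside the methylsulfanyl group. C4 carries no hydrogen, and its neighbours are C3 and the oxygen. The alkene partner is a dihydrofuran, a five-membered ring of one oxygen and four carbons. Its double bond joins C2 and C9, each of which bears one hydrogen. C2 is bonded directly to the ring oxygen, and two methylene groups link C9 back to that oxygen. The new connections as drawn pair the sulfur-bearing C3 with C9, the alkene carbon remote from the ring oxygen, and pair C4 with C2, the alkene carbon bonded to the ring oxygen. In the product, a new four-membered ring of C3, C4, C2 and C9 shares C2-C9 with the five-membered ring. C4 is its carbonyl carbon, the methylsulfanyl group stands on C3, the ring oxygen stands on C2, and C3, C2 and C9 are stereocentres, each bearing one hydrogen. The geometries come from B3LYP-D3(BJ)/def2-SVP; the barriers, electronic energies in the gas phase, count from the separated molecules. 17.8 kcal/mol at B3LYP-D3(BJ)/def2-SVP, 25.9 kcal/mol at ωB97M-V/def2-TZVP: this step's barrier moves by +8.1 kcal/mol between the two. The 86 steps of its class computed alike show +5.5 kcal/mol in the median for that change, eight of ten between +4.8 kcal/mol and +6.7 kcal/mol: this step lies over the upper end of that span. A next step of this class computed alike: its barrier at B3LYP-D3(BJ)/def2-SVP plus the class's median, give or take 1.2 kcal/mol, is what to expect at ωB97M-V/def2-TZVP: it held in eight of ten or more of these steps. For this step the sum did not come within the allowance: 23.3 kcal/mol, 2.6 kcal/mol from its barrier at ωB97M-V/def2-TZVP.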